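The drawn reactant holds a four-membered ring that carries a carbonyl group, two methoxy groups and a methoxymethyl group: `COC[C@@H:1]1[C:5](=O)[C:8](OC)=[C:6]1OC>>COC/[CH:1]=[C:6](\OC)[C:8](OC)=[C:5]=O`. C1 bears a hydrogen and the methoxymethyl group, and it is bonded to both C5 and C6. C5 is the carbonyl carbon. C8 and C6 share the ring double bond, and each of them bears a methoxy group. C8 is bonded to C5 and C6 is bonded to C1, so each methoxy-bearing carbon stands next to one end of the bond that goes. Comparing the two sides of the arrow, C5-C1 breaks, C5-C8 rises to a double bond, C6-C1 rises to a double bond, and C8-C6 drops to a single bond. The methoxymethyl group stays on C1, and the oxygen stays on C5.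

As drawn, from left to right, this step is an electrocyclic ring opening of a cyclobutenone to a vinylketene.

How high is the saddle point between the closed ring and the open chain? Is that height a single number, or does it move when the same geometries are evaluated with other levels of theory? And what energy separates the two ends of the path?

A convention comes first: energies are given in electronic energy at ωB97M-V/def2-TZVP//B3LYP-D3(BJ)/def2-SVP in the gas phase, unless something else is named, and a barrier is counted from the reactant at its lowest located minimum. For this ring opening, the calculation finds a 31.7 kcal/mol barrier in electronic energy above the reactant at its lowest located minimum at ωB97M-V/def2-TZVP//B3LYP-D3(BJ)/def2-SVP in the gas phase. The same saddle point can be quoted in other ways, and the comparison available here keeps the structures and exchanges the method used for their energies. With the saddle point and the minima on both sides kept as optimised at B3LYP-D3(BJ)/def2-SVP, the barrier in electronic energy above the reactant at its lowest located minimum in the gas phase comes to 27.8 kcal/mol at B3LYP-D3(BJ)/def2-SVP, 28.5 kcal/mol at B3LYP/6-31G(d), 31.5 kcal/mol at M06-2X/6-31G(d), 30.8 kcal/mol at M06-2X/def2-TZVP and 31.7 kcal/mol at ωB97M-V/def2-TZVP.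

Each of these values can also be set against the level at which the geometries were optimised. Beginning with the closest relative of that level, in electronic energy in the gas phase, the change from B3LYP-D3(BJ)/def2-SVP to B3LYP/6-31G(d)//B3LYP-D3(BJ)/def2-SVP moves the barrier, counted from the reactant at its lowest located minimum, by 0.6 kcal/mol, which counts as about the same. Next, in electronic energy in the gas phase, the change from B3LYP-D3(BJ)/def2-SVP to M06-2X/6-31G(d)//B3LYP-D3(BJ)/def2-SVP raises the barrier, counted from the reactant at its lowest located minimum, by 3.7 kcal/mol. Finally, in electronic energy in the gas phase, the change from B3LYP-D3(BJ)/def2-SVP to M06-2X/def2-TZVP//B3LYP-D3(BJ)/def2-SVP raises the barrier, counted from the reactant at its lowest located minimum, by 3.0 kcal/mol.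

Where does the step lead? Its far end is the open-chain ketene, with the new double bonds in place.

The step has a reaction energy of 19.3 kcal/mol in electronic energy between the minima at the two ends of the path at ωB97M-V/def2-TZVP//B3LYP-D3(BJ)/def2-SVP in the gas phase.

The path shows a reaction energy of 18.4 kcal/mol in electronic energy between the minima at the two ends of the path at B3LYP-D3(BJ)/def2-SVP in the gas phase.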